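The groups at the reacting atoms can be read from the drawing itself: `CC[N+:1](=[CH2:5])[O-:7].CC(C)(Br)[CH:9]=[O:6]>>CC[N:1]1[CH2:5][O:6][C@H:9](C(C)(C)Br)[O:7]1`. As drawn, from left to right, this step is a 1,3-dipolar cycloaddition of a nitrone to a carbonyl group. On the left, the nitrone `[CH2:5]=[N+:1]([O-:7])CC` carries an ethyl group on N1, which bears the formal positive charge; N1 is double-bonded to the methylene carbon C5 and single-bonded to O7, which bears the formal negative charge. Its partner `CC(C)(Br)[CH:9]=[O:6]` is an aldehyde: C9 carries one hydrogen and is double-bonded to O6, and next to C9 stands a carbon with two methyl groups and a bromine atom. On the right, the product `CC[N:1]1[CH2:5][O:6][C@H:9](C(C)(C)Br)[O:7]1` is a neutral ring of five atoms, running N1, C5, O6, C9, O7 and back to N1. Two new bonds exist there: C5-O6 forms between the methylene end of the nitrone and the aldehyde oxygen, and O7-C9 forms between the nitrone oxygen and the aldehyde carbon. C5-N1 drops to a single bond, and O6-C9 drops to a single bond. No pair of atoms comes apart, and both formal charges are gone. C5 stands between N1 and O6 as a ring methylene group, and C9 is drawn as a stereocentre with a defined configuration, bearing O6, O7, its hydrogen and the bromine-carrying carbon. Each reaction energy is taken between the separate, relaxed molecules of the two sides; electronic energies in the gas phase are used throughout; both levels are run on one set of geometries, from B3LYP-D3(BJ)/def2-SVP. From B3LYP-D3(BJ)/def2-SVP to B3LYP-D3(BJ)/def2-TZVP this step's reaction energy goes from -19.0 kcal/mol to -12.4 kcal/mol; that is a shift of +6.6 kcal/mol. For this class (36 counted steps), the shift has its median at +7.9 kcal/mol; +5.9 kcal/mol to +9.0 kcal/mol holds eight of ten; this step, one of those counted, lies inside that span. As to a further step of the class, add 7.9 kcal/mol to the value at B3LYP-D3(BJ)/def2-SVP, and the result estimates its reaction energy at B3LYP-D3(BJ)/def2-TZVP, give or take 2.0 kcal/mol (how far the span above reaches from its median); such a margin covers the move from one level to the other and says nothing of the error left at the second. Applied to this step, the rule turns -19.0 kcal/mol into -11.1 kcal/mol (plus 7.9 kcal/mol); the calculation at B3LYP-D3(BJ)/def2-TZVP has -12.4 kcal/mol, a gap of 1.3 kcal/mol, inside the margin. For steps of this kind the more reliable ωB97M-V/def2-TZVP puts the reaction energy about 12 kcal/mol lower than B3LYP-D3(BJ)/def2-TZVP does, which would make it about -24 kcal/mol for this step.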